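Look at the left side of `C=[C:4]1N[C@H:6]([OH:1])[C@:3]1(C)O>>C=[C:4]1N[C@@H:6]1[C:3](C)(O)[OH:1]`: C6 carries one hydrogen and a hydroxyl group, whose oxygen is O1; C3 carries a methyl group and a second hydroxyl group; C4 carries a methylene group by a double bond. This step is classed by the bonds that change in it: a carbon-carbon bond forms, a carbon-oxygen bond forms, a carbon-carbon bond breaks and a carbon-oxygen bond breaks; the other members are steps that start from one molecule, taken from two public data sets and computed anew, that share this pattern. In the steps of one class the same bonds change and the same ones share an atom; the members have at most 10 non-hydrogen atoms.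

What is the reactant, then? It is a neutral ring of four atoms: C3, C4, a nitrogen and C6, with the nitrogen, which bears a hydrogen, between C4 and C6. C3 carries no hydrogen: its four bonds go to C4, C6, the methyl carbon and the oxygen of its hydroxyl group.

Which bonds change? On one side, C6-O1 breaks and C3-O1 forms, which hands O1 from C6 to C3. On the other, C3-C4 breaks and C6-C4 forms, which hands C4 from C3 to C6. At the saddle point the reacting atoms C6, C4, C3 and O1 form a ring of four atoms.

And what is new in the product? A three-membered ring of C4, the nitrogen and C6, with C3 now a side chain on C6 that bears the methyl group and two hydroxyl groups, O1 in one of them.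

Electronic energies in the gas phase, barriers from the minimum at the reactant end of the path; both levels on geometries from B3LYP-D3(BJ)/def2-SVP. This step's barrier reads 95.8 kcal/mol at B3LYP-D3(BJ)/def2-SVP and 98.2 kcal/mol at ωB97M-V/def2-TZVP, a move by +2.4 kcal/mol. Its class, 95 steps computed alike, has a median of +4.9 kcal/mol for that change, with eight of ten from +1.5 kcal/mol to +8.1 kcal/mol: this step lies inside that span. For a next step of this class computed alike: add the class's median to the barrier at B3LYP-D3(BJ)/def2-SVP and allow for 3.4 kcal/mol: in eight of ten or more of these steps the sum lay that near the barrier at ωB97M-V/def2-TZVP. 2.4 kcal/mol is this step's miss with nothing added, 2.5 kcal/mol its miss with the median added (95.8 kcal/mol gives 100.7 kcal/mol, against 98.2 kcal/mol at ωB97M-V/def2-TZVP); the second is within the allowance; for this one step adding the median widens the miss. This step belongs to the 95 steps counted.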